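The reaction `C/[C:1](c1c(F)c(F)c(F)c(F)c1F)=[S+:7]\[O-:9].FC(F)(F)[C:4]#[CH:2]>>C[C@@:1]1(c2c(F)c(F)c(F)c(F)c2F)[S:7][O:9][CH:2]=[C:4]1C(F)(F)F` makes two new bonds, C1-C4 and O9-C2; C1-S7 drops to a single bond, and C4-C2 drops to a double bond. The step drawn here, read from left to right, is a 1,3-dipolar cycloaddition of a sulfine (a thiocarbonyl oxide) to an alkyne. This sulfine has two forms, and this step starts from the one with the larger group on carbon across from the oxygen; its barrier and reaction energy count from that form alone. In the sulfine, the carbon C1 carries a methyl group and a pentafluorophenyl group, and a double bond joins it to S7. S7 holds a formal positive charge and is joined by a single bond to O9, which holds a formal negative charge. The two ends of this three-atom chain, C1 and O9, are the atoms that bond to the alkyne. The alkyne is terminal: C2 carries a hydrogen, C4 carries the trifluoromethyl group, and a triple bond joins the two carbons. The orientation as drawn pairs C1 with C4, the carbon with the trifluoromethyl group, and O9 with C2, the carbon with the hydrogen. The product is a five-membered ring with the sequence C1, S7, O9, C2, C4, in which sulfur and oxygen are neighbours. It has no formal charges, and S7 has two single bonds in it. The ring carbon C1 has four different neighbours, namely the methyl group, the pentafluorophenyl group, S7 and C4, and it is drawn with one defined configuration. Barriers are heights above the separated molecules; no structure was relaxed in a solvent model: each such model acts on the gas-phase geometries as they are; one level serves throughout, B3LYP-D3(BJ)/def2-SVP, and the energies are electronic. This step's barrier stands at 8.6 kcal/mol in the gas phase and at 11.9 kcal/mol in a conductor-like polarizable continuum model of acetonitrile, a shift of +3.3 kcal/mol with the change of medium. Taking the 695 counted steps of the class together, the shifts centre on a median of +3.1 kcal/mol, with eight of ten inside +1.5 kcal/mol to +4.2 kcal/mol; this step belongs to those counted and lies within that span. As for a further step of this class, the barrier in the conductor-like model of acetonitrile is estimated as the one in the gas phase plus 3.1 kcal/mol; that estimate has a margin of 1.6 kcal/mol, the span's greatest distance from the median; such a margin leaves the continuum model's own error aside; at 1.6 kcal/mol the margin is over half of the median's 3.1 kcal/mol: the rule says which way the barrier shifts rather than how far. For the step at hand, 8.6 kcal/mol plus 3.1 kcal/mol gives 11.7 kcal/mol; the barrier computed in the conductor-like model of acetonitrile is 11.9 kcal/mol; the gap, 0.2 kcal/mol, lies inside the margin; with nothing added the gap would be 3.3 kcal/mol. Oxidised sulfur needs a larger basis than def2-SVP. On the same geometries the more reliable ωB97M-V/def2-TZVP gives this step a gas-phase barrier of 20.2 kcal/mol.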